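Notes to self on one azide step. The forecaster could see the structures, the bonds that change, the level and the medium, and it saw no number of the calculation. The step as drawn: `COC[N:9]=[N+:7]=[N-:2].C/[CH:4]=[CH:6]\OC(F)(F)F>>COC[N:9]1[N:7]=[N:2][C@@H:4](C)[C@H:6]1OC(F)(F)F`. The step drawn here, read from left to right, is a 1,3-dipolar cycloaddition of an azide to an alkene. Partner A is `COC[N:9]=[N+:7]=[N-:2]`, which bears N2, N7 and N9, and partner B is `C/[CH:4]=[CH:6]\OC(F)(F)F`, which bears C4 and C6.

Reading the drawing: the three nitrogens form a chain, with N9 joined to a methylene that leads to the methoxy oxygen. N7 carries the formal positive charge and N2 the formal negative charge. On the alkene, C6 bears the trifluoromethoxy group and C4 the methyl group, cis to each other. Two bonds form, N9-C6 and N2-C4. In the product N9, N7, N2, C4 and C6 make a five-membered ring, and C4 and C6 are both stereocentres as drawn.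

The forecaster reasoned that the oxygen on C6 would donate into the alkene and that the trifluoromethyl group would damp this donation. It expected N2-C4 to be the shorter forming bond at the transition state, with N9-C6 longer because C6 would keep more partial positive character. The forecaster judged that the azide must bend and that the cis substitution and the damped oxygen would give the climb little relief. It guessed a barrier above the prereaction complex and a length for each forming bond. The forecaster assumed a roughly thermoneutral to moderately exothermic reaction and expected a central transition state, with bond formation still to come at that point.

Now the calculation, geometry to begin with. The optimised saddle point has a single imaginary frequency of 399i cm-1. The path has a single stage. The optimised structure has an N2-C4 distance of 2.06 Å at the transition state. The forecast of 2.15 Å for N2-C4 was 0.09 Å too long, which counts as a hit. The other forming bond comes in with an N9-C6 distance of 2.17 Å. The forecast of 2.35 Å for N9-C6 was 0.18 Å too long. Once the ring has closed, the path ends with an N2-C4 distance of 1.48 Å at the product end of the path and an N9-C6 distance of 1.43 Å.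

Energies from here on. Unless something else is named, barriers are counted from the complex of the two partners and given in electronic energy, in the gas phase, at ωB97M-V/def2-TZVP//B3LYP-D3(BJ)/def2-SVP. The frontier orbitals come next. Partner A has the HOMO of partner A at -7.3 eV at B3LYP-D3(BJ)/def2-SVP and the LUMO of partner A at -0.8 eV at B3LYP-D3(BJ)/def2-SVP. Partner B has the HOMO of partner B at -7.0 eV at B3LYP-D3(BJ)/def2-SVP and the LUMO of partner B at 0.2 eV at B3LYP-D3(BJ)/def2-SVP. Across the pair, the gap from the HOMO of partner A to the LUMO of partner B at B3LYP-D3(BJ)/def2-SVP, 7.5 eV, is larger than the gap from the HOMO of partner B to the LUMO of partner A at B3LYP-D3(BJ)/def2-SVP, 6.2 eV.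

What does it cost to bring the two into the saddle-point shape? The electronic distortion energy of partner A at B3LYP-D3(BJ)/def2-SVP in the gas phase, 23.4 kcal/mol, is larger than that of partner B, 9.9 kcal/mol. Against that stands an electronic interaction energy of -19.9 kcal/mol between the two distorted partners at the transition state at B3LYP-D3(BJ)/def2-SVP in the gas phase.

A look at a continuum medium. The barrier, counted from the separated molecules, rises by 1.4 kcal/mol on the way from the gas phase into a conductor-like polarizable continuum model of acetonitrile, at B3LYP-D3(BJ)/def2-SVP, in electronic energy. The barrier, counted from the separated molecules, moves by 0.1 kcal/mol on the way from the gas phase into the SMD (solvation model based on density) continuum model of acetonitrile, at B3LYP-D3(BJ)/def2-SVP, in electronic energy: the two values count as about the same.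

Across the whole step there is a reaction energy that comes to -28.6 kcal/mol in electronic energy between the minima at the two ends of the path at ωB97M-V/def2-TZVP//B3LYP-D3(BJ)/def2-SVP in the gas phase. At this level and between these minima, the step is more exothermic than the forecaster assumed. Then the barrier itself, level by level. Keeping the structures of the saddle point and of the minima on both sides as B3LYP-D3(BJ)/def2-SVP gave them, the barrier in electronic energy above the complex of the two partners in the gas phase is 20.4 kcal/mol at B3LYP-D3(BJ)/def2-SVP, 25.0 kcal/mol at M06-2X/6-311+G(d,p), 27.5 kcal/mol at M06-2X/def2-TZVP, 27.0 kcal/mol at ωB97X-D/def2-TZVP and 25.4 kcal/mol at ωB97M-V/def2-TZVP. The blind forecast of 24.0 kcal/mol for the barrier in electronic energy above the complex of the two partners at ωB97M-V/def2-TZVP//B3LYP-D3(BJ)/def2-SVP in the gas phase was 1.4 kcal/mol too low, which counts as a hit.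

One definition before going back to the bonds: by bond order is meant the Wiberg bond order in the IAO basis, by charge the IAO charge, at B3LYP-D3(BJ)/def2-SVP. The two new bonds show an N2-C4 bond order of 0.40 at the transition state and an N9-C6 bond order of 0.32. Among the bonds already drawn stand an N9-N7 bond order of 1.42, an N7-N2 bond order of 2.06 and a C6-C4 bond order of 1.47. How far have the new bonds come? N2-C4 has made 40% of its change in bond order, and N9-C6 has made 31% of its change in bond order. The two forming bonds have made 36% of their change in bond order on average. The blind forecast that the transition state would be central does not hold: the saddle point is early.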